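Which new bond changes first when these two molecules meet? I start with the drawing: `C[N-:7][N+:9]#[C:8]C(F)(F)F.CCC[C:4]#[N:2]>>CCC[c:4]1[n:7](C)[n:9][c:8](C(F)(F)F)[n:2]1`. As drawn, from left to right, this step is a 1,3-dipolar cycloaddition of a nitrile imine to a nitrile. Partner A is `C[N-:7][N+:9]#[C:8]C(F)(F)F`, which bears N7, C8 and N9, and partner B is `CCC[C:4]#[N:2]`, which bears N2 and C4.

I read the atoms one at a time. In partner A, N7 carries a methyl group and the formal negative charge. N9 carries the formal positive charge and stands between N7 and C8. C8 is triple-bonded to N9 and bears the trifluoromethyl group. In partner B, C4 is triple-bonded to N2 and bears a propyl chain. The product is a ring of five atoms: C4, N7, N9, C8 and N2. So two bonds must form, C8-N2 and N7-C4. Every atom keeps its old neighbours. What stands on the atoms of each new bond? C8, with its trifluoromethyl group, meets the nitrogen of the nitrile. N7, with its methyl group, meets the carbon that bears the propyl chain.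

Now I set out what is open. Do the frontier orbitals pick one partner as the giver of electrons? Do the two new bonds close at one pace? Where on the path does the saddle point lie?

I take the orbitals now. The gap from the HOMO of partner A to the LUMO of partner B at B3LYP-D3(BJ)/def2-SVP, 7.6 eV, and the gap from the HOMO of partner B to the LUMO of partner A at B3LYP-D3(BJ)/def2-SVP, 7.4 eV, are about the same.

Next, the geometry. At the saddle point the reacting atoms form a ring of five atoms. The optimised structure has C8-N2 at 2.02 Å and N7-C4 at 2.48 Å at the transition state. I hold these against C8-N2 at 1.36 Å at the product end of the path and N7-C4 at 1.36 Å.

Lengths give me distance. I want bond orders next. The charges are IAO charges and the bond orders are of Wiberg's kind, in the IAO basis, at B3LYP-D3(BJ)/def2-SVP. The new bonds show a bond order of 0.31 for C8-N2 at the transition state and a bond order of 0.14 for N7-C4. The old triple bonds stand at a bond order of 1.91 for C8-N9 and a bond order of 2.66 for N2-C4.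

How far has each new bond come? C8-N2 has covered 24% of the way to its product bond order, and N7-C4 has covered 11% of the way to its product bond order. The two forming bonds have made 17% of their change in bond order on average. Where does that place the saddle point? This is an early transition state.

Back to the sequence. Along the path C8-N2 changes before N7-C4. One stage or two? Along the path the bonds change in one stage, with a synchronicity of 0.64 at the transition state.

Now the cost. What follows is electronic energy at ωB97M-V/def2-TZVP on geometries from B3LYP-D3(BJ)/def2-SVP in the gas phase wherever nothing else is named, with each barrier counted from the separated molecules. The calculation finds a barrier in electronic energy above the separated molecules at ωB97M-V/def2-TZVP//B3LYP-D3(BJ)/def2-SVP in the gas phase that comes to 8.5 kcal/mol.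

And where does the step end? The calculation gives a reaction energy of -87.7 kcal/mol in electronic energy between the separate, relaxed molecules of the two sides at ωB97M-V/def2-TZVP//B3LYP-D3(BJ)/def2-SVP in the gas phase.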